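Take the drawings first, before any energy. Here is the methoxymethyl member: `C[C:7]#[N+:9][S-:5].COC[CH:2]=[C:8](C)C>>COC[C@@H:2]1[C:7](C)=[N:9][S:5][C:8]1(C)C`. And here is the formyl member: `C[C:7]#[N+:9][S-:5].C[C:8](C)=[CH:2]C=O>>C[C:7]1=[N:9][S:5][C:8](C)(C)[C@H:2]1C=O`.

What do you see on the reacting atoms? In both alkenes, C8 carries two methyl groups, while C2 carries one hydrogen and the group that varies. The other partner is the same in both: C7 bears a methyl group and is joined to N9, and N9 is joined to S5. Which bonds must form? C7-C2 forms at one end of the alkene and S5-C8 forms at the other. The product as drawn has a five-membered ring.

So what has been changed? Only the group on C2. That atom gains a bond in this step, and you should note that the change sits directly on a reacting atom. In one member the group is joined to C2 through a saturated carbon that carries the methoxy oxygen. In the other, the carbonyl carbon of the formyl group is bonded straight to C2.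

What should that change do? A forecast was made blind, from the structures alone. The forecaster reasoned that the sulfur end would act as the electron-rich side and would seek an electron-poor alkene. It reasoned that a conjugated formyl group would lower the empty orbital of the alkene and would make C8 the electrophilic site for S5. The forecaster thought the methoxymethyl group would leave the alkene unactivated because a saturated carbon would insulate it. The forecaster expected the formyl member to have the lower barrier and expected a clear gap between the two.

The level is ωB97M-V/def2-TZVP//B3LYP-D3(BJ)/def2-SVP in the gas phase and the energies are given in electronic energy, unless something else is named; a barrier is counted from the separated molecules. As to the order of the two members, the blind forecast that the formyl member would have the lower barrier holds: the barrier in electronic energy above the separated molecules at ωB97M-V/def2-TZVP//B3LYP-D3(BJ)/def2-SVP in the gas phase for the formyl member, 6.1 kcal/mol, is lower than that for the methoxymethyl member, 10.5 kcal/mol. The blind forecast of 4.0 kcal/mol for the gap by which the formyl member would lie below the other, both barriers taken in electronic energy above the separated molecules at ωB97M-V/def2-TZVP//B3LYP-D3(BJ)/def2-SVP in the gas phase, came out 0.4 kcal/mol too small, which counts as a hit. In the calculation, going from the formyl group to the methoxymethyl group on C2, the barrier in electronic energy above the separated molecules at ωB97M-V/def2-TZVP//B3LYP-D3(BJ)/def2-SVP in the gas phase of the methoxymethyl member lies 4.4 kcal/mol above that of the formyl member. Beside that stands a second pair of barriers: the barrier in electronic energy above the separated molecules at B3LYP-D3(BJ)/def2-SVP in the gas phase for the formyl member, 2.8 kcal/mol, is lower than that for the methoxymethyl member, 4.7 kcal/mol.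

What do the two transition states look like? The bond orders are of Wiberg's kind, in the IAO basis, at B3LYP-D3(BJ)/def2-SVP. How far along is the step? The transition state is early in both members. Start at C2, the atom that carries the group, and take C7-C2: the two members are about the same in the mean share of their change in bond order that the two forming bonds have made and the share of its change in bond order that C7-C2 has made, all at the transition state. Now go to the other end of the alkene, to C8 with its two methyl groups. The share of its change in bond order that S5-C8 has made at the transition state of the formyl member, 38%, is larger than that at the transition state of the methoxymethyl member, 26%.

How evenly do the two forming bonds change? The calculation gives a synchronicity of 0.85 at the transition state of the formyl member and a synchronicity of 0.90 at the transition state of the methoxymethyl member. And where does the step end? The reaction energy in electronic energy between the separate, relaxed molecules of the two sides at ωB97M-V/def2-TZVP//B3LYP-D3(BJ)/def2-SVP in the gas phase for the formyl member, -45.4 kcal/mol, is higher than that for the methoxymethyl member, -50.5 kcal/mol.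

Does the share of S5-C8 go along with the barrier here?

In this pair the lower barrier in electronic energy above the separated molecules at ωB97M-V/def2-TZVP//B3LYP-D3(BJ)/def2-SVP in the gas phase goes with the larger share of its change in bond order that S5-C8 has made at the transition state.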